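The bonds to be made and broken stand in the labels of the drawn reaction, `[BH3-:1][NH3+:7].c1ccc(/[CH:5]=[N:3]/c2ccco2)cc1>>[BH2:1][NH2:7].c1ccc([CH2:5][NH:3]c2ccco2)cc1`. As drawn, from left to right, this step is a transfer of two hydrogens from an amine borane to an imine. On the product side, H7-N3 forms and H1-C5 forms; H7-N7 breaks and B1-H1 breaks. C5-N3, drawn double in the imine, drops to a single bond. The amine borane `[BH3-:1][NH3+:7]` is drawn with B1 bonded to N7, a formal negative charge on B1, a formal positive charge on N7, and three hydrogens on each of these two atoms. H1 is one of the three on B1, and H7 is one of the three on N7. The imine `[CH:5](=[N:3]\c1ccco1)/c1ccccc1` has C5 bearing one hydrogen and a phenyl ring. N3 bears a furan ring, a five-membered ring with one oxygen, and is attached through the ring carbon next to that oxygen. N3 carries no hydrogen in this molecule. H1 passes from B1 to C5, which in the amine `c1ccc([CH2:5][NH:3]c2ccco2)cc1` bears two hydrogens and the phenyl ring. H7 passes from N7 to N3, which in that amine is bonded to the former H7, C5 and the furan ring. The second product, `[BH2:1][NH2:7]`, has two hydrogens on B1 and two on N7, and both atoms are drawn uncharged. C5 and N3, which take up the hydrogens, are directly bonded, as are B1 and N7, which give them up. Electronic energies in the gas phase are used throughout; a reaction energy is the difference between the separate, relaxed molecules of the two sides; both levels are run on one set of geometries, from B3LYP-D3(BJ)/def2-SVP. This step's reaction energy is -20.7 kcal/mol at B3LYP-D3(BJ)/def2-SVP and -20.4 kcal/mol at B3LYP-D3(BJ)/def2-TZVP; the shift is +0.3 kcal/mol. In this class, with 127 steps counted, the median shift is +1.1 kcal/mol, with eight of ten between +0.5 kcal/mol and +1.8 kcal/mol; this step, one of those counted, lies under that span. Given a further step of the class, the estimate of the reaction energy at B3LYP-D3(BJ)/def2-TZVP is the value at B3LYP-D3(BJ)/def2-SVP plus 1.1 kcal/mol, allowing 0.7 kcal/mol, as far as that span reaches from the median; that margin is on the change of level alone. For this step the rule yields -20.7 kcal/mol plus 1.1 kcal/mol, that is -19.6 kcal/mol; at B3LYP-D3(BJ)/def2-TZVP the calculation gives -20.4 kcal/mol; the difference, 0.8 kcal/mol, is outside the margin.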